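`O=[C:3]=[CH:6]Cl.C1COC(C[CH:4]=[O:5])O1`

Two new bonds have to be made here, C6-C4 and C3-O5, and nothing is broken outright: C6-C3 drops to a single bond and C4-O5 drops to a single bond. On one side stands the chloroketene `O=[C:3]=[CH:6]Cl`, in which C3 bears the ketene oxygen and C6 bears the chlorine. On the other stands the aldehyde `[O:5]=[CH:4]CC1OCCO1`, whose carbonyl group is made up of C4 and O5. The five-membered ring with its two oxygens on the side chain keeps all its bonds as drawn. The product `O=[C:3]1[O:5][C@@H:4](CC2OCCO2)[C@@H:6]1Cl` has a four-membered ring of C3, C6, C4 and O5, with the chlorine on C6 and the side chain on C4.

For a chemist planning this step, the first concern is the height of the barrier. The saddle point and the minima on both sides were optimised at B3LYP-D3(BJ)/def2-SVP, and the other levels are single points on those same geometries. How high is the barrier at each level? How far apart do the numbers lie from one level to the next? What happens to the energy of the whole step?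

In what comes now, the level is B3LYP-D3(BJ)/def2-SVP in the gas phase and the energies are given in electronic energy, unless something else is named; a barrier is counted from the separated molecules. For the level of the geometry itself, the calculation arrives at a 9.9 kcal/mol barrier in electronic energy above the separated molecules at B3LYP-D3(BJ)/def2-SVP in the gas phase. Now the single points, starting with the two levels that share a basis set. The first of these gives a 15.8 kcal/mol barrier in electronic energy above the separated molecules at M06-2X/6-311+G(d,p)//B3LYP-D3(BJ)/def2-SVP in the gas phase. The second comes to a 16.1 kcal/mol barrier in electronic energy above the separated molecules at ωB97X-D/6-311+G(d,p)//B3LYP-D3(BJ)/def2-SVP in the gas phase. The remaining level, with its own basis set, gives a 15.3 kcal/mol barrier in electronic energy above the separated molecules at ωB97M-V/def2-TZVP//B3LYP-D3(BJ)/def2-SVP in the gas phase.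

What about the two ends of the step, the chloroketene and the aldehyde set against the finished ring? The geometry's own level puts this at a -41.9 kcal/mol reaction energy in electronic energy between the separate, relaxed molecules of the two sides at B3LYP-D3(BJ)/def2-SVP in the gas phase. The single points, in the same order, give a -41.0 kcal/mol reaction energy in electronic energy between the separate, relaxed molecules of the two sides at M06-2X/6-311+G(d,p)//B3LYP-D3(BJ)/def2-SVP in the gas phase and a -41.1 kcal/mol reaction energy in electronic energy between the separate, relaxed molecules of the two sides at ωB97X-D/6-311+G(d,p)//B3LYP-D3(BJ)/def2-SVP in the gas phase. The remaining level comes to a -41.1 kcal/mol reaction energy in electronic energy between the separate, relaxed molecules of the two sides at ωB97M-V/def2-TZVP//B3LYP-D3(BJ)/def2-SVP in the gas phase.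

Back to the barrier, then: how far does each single point lie from the level of the geometry? Taking the levels in the same order once more, set against B3LYP-D3(BJ)/def2-SVP, M06-2X/6-311+G(d,p)//B3LYP-D3(BJ)/def2-SVP raises the barrier, counted from the separated molecules, by 5.9 kcal/mol, both in electronic energy in the gas phase. For the next one, set against B3LYP-D3(BJ)/def2-SVP, ωB97X-D/6-311+G(d,p)//B3LYP-D3(BJ)/def2-SVP raises the barrier, counted from the separated molecules, by 6.3 kcal/mol, both in electronic energy in the gas phase. For the remaining level, set against B3LYP-D3(BJ)/def2-SVP, ωB97M-V/def2-TZVP//B3LYP-D3(BJ)/def2-SVP raises the barrier, counted from the separated molecules, by 5.5 kcal/mol, both in electronic energy in the gas phase.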